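In the 2-furyl member, `Cl[B:5](Cl)[CH2:7]/[CH:1]=[CH:4]/c1ccco1`, a furan ring is bonded directly to C4; in the cyanomethyl member, `N#CC/[CH:4]=[CH:1]/[CH2:7][B:5](Cl)Cl`, C4 carries a methylene group that bears the cyano group. In both reactants a dichloroboryl group sits on C7, and C1 and C4 share the double bond. The two reactions as drawn are `Cl[B:5](Cl)[CH2:7]/[CH:1]=[CH:4]/c1ccco1>>Cl[B:5](Cl)[C@@H:4](c1ccco1)[CH:1]=[CH2:7]` and `N#CC/[CH:4]=[CH:1]/[CH2:7][B:5](Cl)Cl>>N#CC[C@H:4]([CH:1]=[CH2:7])[B:5](Cl)Cl`. B5-C4 forms and B5-C7 breaks, while C7-C1 rises to a double bond and C1-C4 drops to a single bond. The varied group stands on C4, an atom that gains a bond to boron.

The forecaster reasoned that the furan ring, conjugated with the double bond in the reactant, would lose much of that conjugation on the way to the transition state. That loss should leave the reactant in a deeper well relative to the saddle point. The forecaster argued that the ring would also obstruct the approach of boron to C4. The forecaster thought the cyanomethyl group would neither conjugate with the double bond nor obstruct boron. The forecaster concluded that the cyanomethyl member would have the lower barrier, and it guessed a figure for the gap as well.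

The level is ωB97M-V/def2-TZVP//B3LYP-D3(BJ)/def2-SVP in the gas phase, the energies are given in electronic energy and a barrier is counted from the reactant at its lowest located minimum, unless something else is named. The blind forecast that the cyanomethyl member would have the lower barrier holds: the barrier in electronic energy above the reactant at its lowest located minimum at ωB97M-V/def2-TZVP//B3LYP-D3(BJ)/def2-SVP in the gas phase for the cyanomethyl member, 22.5 kcal/mol, is lower than that for the 2-furyl member, 23.8 kcal/mol. On the size of the difference, the blind forecast of 3.0 kcal/mol for the gap by which the cyanomethyl member would lie below the other, both barriers taken in electronic energy above the reactant at its lowest located minimum at ωB97M-V/def2-TZVP//B3LYP-D3(BJ)/def2-SVP in the gas phase, came out 1.7 kcal/mol too large, which counts as a hit. The barrier in electronic energy above the reactant at its lowest located minimum at ωB97M-V/def2-TZVP//B3LYP-D3(BJ)/def2-SVP in the gas phase of the 2-furyl member lies 1.3 kcal/mol above that of the cyanomethyl member.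

Attention turns to the carbon that bears the group, and with it to B5-C4, set against B5-C7. The bond orders are of Wiberg's kind, in the IAO basis and the charges are IAO charges, at B3LYP-D3(BJ)/def2-SVP. At the transition state of the 2-furyl member, B5-C4 is further along than B5-C7, and B5-C4 is further along than B5-C7 at the transition state of the cyanomethyl member. For the pair of bonds, the mean share of their change in bond order that the two forming and breaking bonds have made at the transition state of the cyanomethyl member, 51%, is smaller than that at the transition state of the 2-furyl member, 59%. On how evenly the two bonds change, the synchronicity at the transition state of the 2-furyl member, 0.87, is larger than that at the transition state of the cyanomethyl member, 0.79. Along the path, the transition state is central in both members. At the atom that carries the group, the charge on C4 at the transition state of the 2-furyl member, -0.21 e, is more negative than that at the transition state of the cyanomethyl member, -0.17 e, and the two members are about the same in the charge on B5 and the charge on C7, all at the transition state. For the end of the step, the reaction energy in electronic energy between the reactant and the product, each at its lowest located minimum at ωB97M-V/def2-TZVP//B3LYP-D3(BJ)/def2-SVP in the gas phase for the 2-furyl member, 6.5 kcal/mol, is higher than that for the cyanomethyl member, 2.2 kcal/mol. Last comes the pair of barriers at the level of the geometries: the barrier in electronic energy above the reactant at its lowest located minimum at B3LYP-D3(BJ)/def2-SVP in the gas phase for the cyanomethyl member, 24.7 kcal/mol, is lower than that for the 2-furyl member, 27.8 kcal/mol.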